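Start with what sits on the reacting atoms as drawn. One molecule is `C[N-:2][N+:5]#[C:9]C(F)(F)F`: N2 carries a methyl group and the negative charge, C9 carries the trifluoromethyl group, and N5 stands between them with the positive charge. The other is `C/[CH:3]=[CH:4]/C1CCC1`: C3 carries a methyl group, C4 carries a cyclobutyl ring, and each of these two alkene carbons has one hydrogen.

Either end of the three-atom unit can reach either end of the alkene, and that gives a fork. Path 2 is drawn as `C[N-:2][N+:5]#[C:9]C(F)(F)F.C/[CH:3]=[CH:4]/C1CCC1>>C[N:2]1[N:5]=[C:9](C(F)(F)F)[C@@H:4](C2CCC2)[C@@H:3]1C`: C9-C4 forms and N2-C3 forms. Path 1 is drawn as `C[N-:2][N+:5]#[C:9]C(F)(F)F.C/[CH:3]=[CH:4]/C1CCC1>>C[N:2]1[N:5]=[C:9](C(F)(F)F)[C@H:3](C)[C@H:4]1C1CCC1`: C9-C3 forms and N2-C4 forms. Both routes close a five-membered ring. In both, C3-C4 drops to a single bond, and C9-N5, drawn triple in the starting molecule, is drawn double in the product. On path 2 the cyclobutyl ring ends up on the carbon next to C9; on path 1 the methyl group does.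

From these drawings the forecaster reasoned that the two alkene carbons would differ very little electronically. It judged that the choice would then rest on how much room the groups have at the transition state. The forecaster thought that C9 would make its new bond sooner and tighter than N2 would, so the room around C9 would count for most. It argued that path 2 would bring the cyclobutyl ring and the trifluoromethyl group into close contact. It reasoned that path 1 would pair C9 with the methyl-bearing C3 and send the ring toward N2, whose looser new bond and small methyl group should leave the ring space. The forecaster expected that path 1 would have the lower barrier.

Unless something else is named, an energy here is an electronic energy at ωB97M-V/def2-TZVP on geometries from B3LYP-D3(BJ)/def2-SVP in the gas phase and a barrier is counted from the separated molecules. On the barriers, the blind forecast that path 1 would have the lower barrier does not hold: the barrier in electronic energy above the separated molecules at ωB97M-V/def2-TZVP//B3LYP-D3(BJ)/def2-SVP in the gas phase on path 2, 6.4 kcal/mol, and that on path 1, 6.2 kcal/mol, are about the same.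

Now to the saddle points themselves. In each transition state the reacting atoms form a ring of five atoms. Path 2 has lengths of 2.33 Å for C9-C4 and 2.49 Å for N2-C3 at the transition state of path 2. The optimised structure of path 1 has lengths of 2.26 Å for C9-C3 and 2.62 Å for N2-C4 at the transition state of path 1. Bond orders are Wiberg bond orders in the IAO basis, at B3LYP-D3(BJ)/def2-SVP. With that yardstick, the two forming bonds have made 21% of their change in bond order on average at the transition state of path 2, and the two forming bonds have made 20% of their change in bond order on average at the transition state of path 1.

Setting the two barriers side by side, the barrier in electronic energy above the separated molecules at ωB97M-V/def2-TZVP//B3LYP-D3(BJ)/def2-SVP in the gas phase of path 1 and that of path 2 lie 0.2 kcal/mol apart, which counts as about the same. Path 1 and path 2 lie too close to name a winner.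

The two structures can still be read beside each other on other counts. The transition state is early in both paths. For the balance between the two forming bonds, the synchronicity at the transition state of path 1, 0.74, is smaller than that at the transition state of path 2, 0.89. For the ring products, the reaction energy in electronic energy between the separate, relaxed molecules of the two sides at ωB97M-V/def2-TZVP//B3LYP-D3(BJ)/def2-SVP in the gas phase on path 2, -75.8 kcal/mol, and that on path 1, -75.4 kcal/mol, are about the same. A second look at the two barriers: the barrier in electronic energy above the separated molecules at B3LYP-D3(BJ)/def2-SVP in the gas phase on path 2, 1.2 kcal/mol, and that on path 1, 0.9 kcal/mol, are about the same.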